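`CC(=O)[N-:1]/[N+:4](C)=[N:7]/C(F)F.FC(F)(F)[C:8]#[CH:2]>>CC(=O)[N:1]1[N:4](C)[N:7](C(F)F)[C:8](C(F)(F)F)=[CH:2]1`

`CC(=O)[N-:1]/[N+:4](C)=[N:7]/C(F)F.FC(F)[C:8]#[CH:2]>>CC(=O)[N:1]1[N:4](C)[N:7](C(F)F)[C:8](C(F)F)=[CH:2]1`

One class holds both reactions shown: taken from left to right as drawn, either one is a 1,3-dipolar cycloaddition of an azimine to an alkyne.

The group on C8 is all that separates the two reactions: the trifluoromethyl member carries a trifluoromethyl group there, and the difluoromethyl member carries a difluoromethyl group, with a hydrogen atom in the place of one fluorine atom. On the left-hand side of each reaction stand two separate molecules. One is the azimine, the same in both members: N1 bears an acetyl group and a formal negative charge, N4 bears a methyl group and a formal positive charge, and N4 is double-bonded to N7, which bears a difluoromethyl group of its own. The other is a terminal alkyne, with a triple bond between C8 and C2 and a hydrogen atom on C2. On the right-hand side stands one molecule, a five-membered ring of N1, N4, N7, C8 and C2, with the formal charges gone. The right-hand side has two bonds that the left-hand side lacks: N7-C8 and N1-C2. No bond between the labelled atoms is gone from the drawing; N7-N4 drops to a single bond, and C8-C2 drops to a double bond. The changed group stands directly on C8 on both sides: on an alkyne carbon on the left-hand side, and on the right-hand side on the ring carbon joined to N7 through the new bond.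

Reactants and products keep the structures optimised at B3LYP-D3(BJ)/def2-SVP, at whichever level their energy is computed; neither the kind of energy nor the medium changes: each number is an electronic reaction energy in the gas phase; a difference of 1.0 kcal/mol or less is too close to call; above that, the lower reaction energy is the more negative or less positive one; either member's reaction energy is a difference between the separate, relaxed molecules of the two sides: right-hand side less left-hand side.

For the reaction energy at M06-2X/def2-TZVP the calculation returns -72.7 kcal/mol for the trifluoromethyl member and -71.3 kcal/mol for the difluoromethyl member: a difference of 1.4 kcal/mol, and the trifluoromethyl member lies lower.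

The trifluoromethyl member has a reaction energy of -75.2 kcal/mol at ωB97M-V/def2-TZVP, the difluoromethyl member one of -73.8 kcal/mol: the trifluoromethyl member is lower in reaction energy by 1.4 kcal/mol.

The difference, the difluoromethyl member's reaction energy less the trifluoromethyl member's, is itself a reaction energy: that of a formal exchange, the difluoromethyl member's reaction run forwards and the trifluoromethyl member's run backwards.

Putting ωB97M-V/def2-TZVP in place of M06-2X/def2-TZVP shifts the trifluoromethyl member's reaction energy by -2.5 kcal/mol and the difluoromethyl member's by -2.5 kcal/mol; the difference is +1.4 kcal/mol both times: unchanged to the tenth.

Within the class (590 counted pairs from 390 reactions), one reaction energy shifts by 2.8 kcal/mol and a pair's difference by 0.3 kcal/mol (median sizes); in eight pairs out of ten the difference changes by 0.7 kcal/mol at most; a lower member is named at M06-2X/def2-TZVP in 488 pairs; at ωB97M-V/def2-TZVP that member stays lower in 459, gives way in none, and the call is too close in 29; this pair was itself counted for the class.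

On a further pair from this class, no correction is applied: the difference at M06-2X/def2-TZVP is taken over at ωB97M-V/def2-TZVP, and eight times out of ten that misses by 0.7 kcal/mol or less; the lower member stays the lower in 459 of 488 pairs that can be ranked; one reaction energy alone shifts by 2.8 kcal/mol in the median, at least double the 0.3 kcal/mol of a difference; the accuracy of either level is not what these counts test.

The rule holds exactly here: the difference is the same to the tenth at both settings; at M06-2X/def2-TZVP as at ωB97M-V/def2-TZVP, the lower reaction energy belongs to the trifluoromethyl member.

How often such an estimate holds was counted on some computed cases of the class; for further cases it may hold less often.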